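`c1ccc([N-:8][N+:7]#[CH:6])cc1.C1CC1[CH:5]=[CH2:9]`

Two new bonds have to be made in this step, C6-C9 and N8-C5, and the reaction as drawn is `c1ccc([N-:8][N+:7]#[CH:6])cc1.C1CC1[CH:5]=[CH2:9]>>c1ccc([N:8]2[N:7]=[CH:6][CH2:9][C@@H:5]2C2CC2)cc1`. No bond is broken outright. C9-C5 drops to a single bond, and C6-N7, drawn triple in the left-hand partner, stands double in the ring on the right. In `[CH:6]#[N+:7][N-:8]c1ccccc1` the chain runs from C6, which carries one hydrogen, through N7 to N8, which carries the phenyl ring; N7 bears the formal positive charge and N8 the formal negative charge. In `[CH2:9]=[CH:5]C1CC1` the double bond joins C9, a methylene end, to C5, which carries the cyclopropyl ring. The new ring of `[CH:6]1=[N:7][N:8](c2ccccc2)[C@@H:5](C2CC2)[CH2:9]1` has five atoms, N8, N7, C6, C9 and C5, with the phenyl ring on N8 and the cyclopropyl ring on C5. Each end of the three-atom chain C6, N7, N8 thus meets one end of the double bond. The step drawn here, read from left to right, is a 1,3-dipolar cycloaddition of a nitrile imine to an alkene.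

Three matters stay open: where along the path the transition state lies, how high it stands, and whether the two new bonds change together or one after the other. For all that comes, unless the sentence names something else, read every energy as electronic energy at B3LYP-D3(BJ)/def2-SVP in the gas phase and every barrier as measured from the complex of the two partners. Throughout, the charges are IAO charges and the bond orders are of Wiberg's kind, in the IAO basis.

Along the computed path the atoms to watch are C6 and C9, and N8 and C5: once 1% of the stretch of the path in which the bonds change lies behind, the electronic energy at B3LYP-D3(BJ)/def2-SVP in the gas phase has come to 5.3 kcal/mol above the complex of the two partners; C6-C9 measures 2.75 Å (bond order 0.06), N8-C5 measures 2.73 Å (0.05). Where does the transition state lie? The transition state comes at 26% of the stretch of the path in which the bonds change. And by the measure of the bond changes themselves? Judged by how far the bond changes have come at the transition state, 21% on average (under 40% early, over 60% late), the transition state is early; the per cent of the stretch says where it lies on the way, which is another measure. How high is the transition state? The calculation gives a barrier that comes to 8.6 kcal/mol in electronic energy above the complex of the two partners at B3LYP-D3(BJ)/def2-SVP in the gas phase. Beside it stands a barrier that comes to 11.4 kcal/mol in electronic energy above the complex of the two partners at ωB97M-V/def2-TZVP//B3LYP-D3(BJ)/def2-SVP in the gas phase.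

Do the two new bonds change together or one after the other? Along the path C6-C9 changes before N8-C5. Along the path the bonds change in one stage. The two new bonds can also be read singly: C6-C9 has made half of its change by 40% of the stretch of the path in which the bonds change, and N8-C5 has made half of its change by 58% of that stretch.

Then C6-C9 and N8-C5 are the bonds to read again: once 76% of the stretch of the path in which the bonds change lies behind, the electronic energy at B3LYP-D3(BJ)/def2-SVP in the gas phase has come to 24.0 kcal/mol below the complex of the two partners; C6-C9 measures 1.54 Å (bond order 0.96), N8-C5 measures 2.04 Å (0.64). In the calculation, at 76% of that stretch the path is not yet at its end: the energy there lies 33.5 kcal/mol above the minimum at the product end of the path. The step carries a -57.5 kcal/mol reaction energy in electronic energy between the minima at the two ends of the path at B3LYP-D3(BJ)/def2-SVP in the gas phase.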